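`C[O:8][C:1](N)(C(N)N)[NH:9][CH2:5]C`

The ring in which the bonds change is one of four atoms at the saddle point, C1, N9, C5 and O8, in the reaction `C[O:8][C:1](N)(C(N)N)[NH:9][CH2:5]C>>C[O:8][CH2:5]C.[H]/[N:9]=[C:1](\N)C(N)N`. Sorted by what happens to the bonds, this step stands with steps that start from one molecule, from two public data sets, recomputed at one level, in which likewise a carbon-oxygen bond forms, a carbon-nitrogen bond breaks, a carbon-oxygen bond breaks and a carbon-nitrogen single bond becomes a double bond. Of a structure only the changing bonds, and which of them have an atom in common, decide on membership; 10 non-hydrogen atoms is the largest member's size.

The reactant is an open-chain molecule built round C1, a carbon that carries four substituents and no hydrogen. Three of these substituents are attached through a heteroatom: O8, N9 and an amino group. The fourth is a carbon that bears two further amino groups and one hydrogen. O8 is the oxygen of a methoxy group, with a methyl group as its second partner. N9 bears one hydrogen, and its remaining bond goes to C5. C5 is the methylene carbon of an ethyl group, carrying two hydrogens and a methyl group beside N9.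

Four bonds are involved, and they are the four edges of the ring of reacting atoms. C5-O8 is the new bond. N9-C5 breaks and C1-O8 breaks, while C1-N9 rises to a double bond. The step divides the one molecule into two. One product is ethyl methyl ether, in which O8 now bears the ethyl group through C5. The other is an amidine, in which C1 carries three substituents, one of them N9 in a double bond, and N9 bears one hydrogen as its sole further substituent.

B3LYP-D3(BJ)/def2-SVP, gas phase, for energies, geometries and harmonic frequencies alike; in this class one molecule passes through the saddle point, and both barriers count from the minimum at the reactant end of the path. The zero-point energy is the vibrational energy left at absolute zero; the saddle point's share less the starting point's is added to the electronic barrier. -3.9 kcal/mol: that is the correction of this step, whose barrier is 76.5 kcal/mol in electronic energy and 72.6 kcal/mol with zero-point energy. 134 of this class's steps give a median correction of -3.2 kcal/mol; their middle four fifths span -4.0 kcal/mol to -2.3 kcal/mol; the step told here lies inside that range. A margin of 0.9 kcal/mol around the electronic barrier less 3.2 kcal/mol took in at least four in five of these steps: keep it for a further step. Tried on this step: 76.5 kcal/mol with 3.2 kcal/mol taken off comes to 73.3 kcal/mol; the calculation gives 72.6 kcal/mol: 0.7 kcal/mol off, inside the margin. On the same geometries the more reliable ωB97M-V/def2-TZVP gives this step an electronic barrier of 84.2 kcal/mol.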